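The phenyl member: `c1ccc([C:2]#[N+:8][CH2-:4])cc1.COC[C:5]#[N:3]>>COC[C:5]1=[N:3][CH2:4][N:8]=[C:2]1c1ccccc1`

The hydrogen member: `[CH:2]#[N+:8][CH2-:4].COC[C:5]#[N:3]>>COC[C:5]1=[N:3][CH2:4][N:8]=[CH:2]1`

Taken from left to right as drawn, the one reaction is a 1,3-dipolar cycloaddition of a nitrile ylide to a cyano group and so is the other.

Both reactions start from the same cyano compound, with a methoxymethyl group on C5 and a triple bond between C5 and N3, and both use the same three-atom chain of C2, N8 and C4 in the other partner. In that chain N8 bears the formal positive charge and C4, a methylene end, the formal negative charge, while C2 is joined to N8 by a triple bond. The right-hand side of each reaction is a single molecule, a five-membered ring made of C2, C5, N3, C4 and N8, with no formal charges. Two bonds are new on that side, in both members: C2-C5 forms and C4-N3 forms. C5-N3 is a triple bond on the left and a double bond on the right, and the triple bond between the chain's carbon and its nitrogen is a double bond in the ring. No atoms bonded on the left are parted on the right. The one group that differs stands on C2: the phenyl member has a phenyl group there, the hydrogen member a hydrogen atom. On both sides of each reaction that group sits directly on C2, an atom that gains a new bond.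

The same structures, those optimised in the gas phase, are used in both media; which member has the lower, that is the more negative, reaction energy is said only for differences above 1.0 kcal/mol; neither the kind of energy nor the level changes: each number is an electronic reaction energy at B3LYP-D3(BJ)/def2-SVP; either member's reaction energy is a difference between the separate, relaxed molecules of the two sides: right-hand side less left-hand side.

The phenyl member has a reaction energy of -64.4 kcal/mol in the gas phase, the hydrogen member one of -62.7 kcal/mol; the phenyl member's reaction energy is the lower of the two, by 1.7 kcal/mol.

For the reaction energy in a conductor-like polarizable continuum model of toluene the calculation returns -62.7 kcal/mol for the phenyl member and -61.4 kcal/mol for the hydrogen member; the two differ by 1.3 kcal/mol, with the phenyl member the lower.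

Subtracting the phenyl member's reaction energy from the hydrogen member's gives the energy of a formal exchange: the hydrogen member's reaction forwards, the phenyl member's backwards.

From the gas phase to the conductor-like model of toluene, +1.7 kcal/mol is the shift of the phenyl member's reaction energy and +1.3 kcal/mol that of the hydrogen member's; the difference was +1.7 kcal/mol and becomes +1.3 kcal/mol: a change of 0.4 kcal/mol.

For 38 pairs from 30 reactions of the class, the median sizes are 1.2 kcal/mol for the shift of a reaction energy and 0.2 kcal/mol for the change of a difference; in eight pairs out of ten the change stays at 1.0 kcal/mol or less; 27 pairs can be ranked in the gas phase, and in the conductor-like model of toluene the ranking is unchanged in 24, reversed in none and lost, as too close, in 3; that count includes this pair.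

On a further pair from this class, the difference in the conductor-like model of toluene can be put equal to the one in the gas phase, a rule that is off by 1.0 kcal/mol or less eight times out of ten; of the 27 ranked pairs the ranking survives in 24; for a single reaction energy the median shift is 1.2 kcal/mol, two times the difference's 0.2 kcal/mol or more; agreement between the two settings is counted; the accuracy of the continuum model is a separate matter.

For this pair the rule is off by 0.4 kcal/mol, a miss within the 1.0 kcal/mol that covers eight pairs in ten; the phenyl member stays the lower member, in the gas phase and in the conductor-like model of toluene.

How often such an estimate holds was counted on some computed cases of the class; for further cases it may hold less often.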